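`c1ccc(C[C:4](=[O:6])[N-:1][N+:7]#[C:8]c2ccccc2)cc1`

Groups at the reacting atoms, as drawn: C4 is a carbonyl carbon, double-bonded to O6, and it bears a benzyl group, while C8 bears a phenyl group directly. The reaction: `c1ccc(C[C:4](=[O:6])[N-:1][N+:7]#[C:8]c2ccccc2)cc1>>c1ccc(C[c:4]2[o:6][c:8](-c3ccccc3)[n:7][n:1]2)cc1`. The step drawn here, read from left to right, is a ring closure of an N-acyl nitrile imine to a 1,3,4-oxadiazole.

The reactant is an open chain of five heavy atoms, running O6, C4, N1, N7, C8. N1 carries the formal negative charge and stands between C4 and N7. N7 carries the formal positive charge and is triple-bonded to C8. The two charges sit on neighbouring nitrogens, and the molecule is neutral overall. Both ends of the chain are open: O6 is bonded to C4 alone, and C8 is bonded to N7 and to its phenyl group. No hydrogen sits on any of the five chain atoms. The two benzene rings carry no further substituent, and a methylene group links one of them to C4.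

C8-O6 forms, and this new bond joins the two ends of the chain. C4-O6 drops to a single bond. N1-C4 rises to a double bond. C8-N7, triple as drawn in the reactant, ends as a bond of the new ring. The nitrogen-nitrogen bond stays in place, and both benzene rings come through untouched.

The product holds a new five-membered ring of one oxygen, two nitrogens and two carbons. O6 now bridges C4 and C8, C4 still bears the benzyl group, C8 still bears the phenyl group, and the formal charges are gone.

The geometries come from B3LYP-D3(BJ)/def2-SVP; the barriers, electronic energies in the gas phase, count from the reactant at its lowest located minimum. This step's barrier is 8.1 kcal/mol at M06-2X/def2-TZVP and 4.8 kcal/mol at ωB97M-V/def2-TZVP: it moves by -3.3 kcal/mol. In its class, 44 steps computed alike, the same change comes to -3.3 kcal/mol in the median and to between -3.6 kcal/mol and -3.2 kcal/mol in eight of ten: this step lies inside that span. In eight of ten or more of these steps the class's median, added to the barrier at M06-2X/def2-TZVP, gave the barrier at ωB97M-V/def2-TZVP to within 0.3 kcal/mol: on a next step of the class computed alike allow for that much. Held against this step: the sum, 4.8 kcal/mol, lies 0.0 kcal/mol from the barrier at ωB97M-V/def2-TZVP, 4.8 kcal/mol: inside the allowance.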